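Notes to self, so I can redo this one from the structures alone. Start at the reactant end of the path, where every bond of the ring is still whole and nothing has started to change: `O=[C:2]1[CH2:4][C@:1](c2ccco2)(C(F)(F)F)[O:9]1>>O=[C:2]=[O:9].FC(F)(F)[C:1](c1ccco1)=[CH2:4]`. As drawn, from left to right, this step is a loss of carbon dioxide from a beta-lactone ([2+2] cycloreversion to an alkene).

Now the reactant, atom by atom. It has a four-membered ring of three carbons and one oxygen. C1 is the quaternary carbon of the ring, C4 the methylene carbon, C2 the carbonyl carbon and O9 the ring oxygen. Walking round the ring: C1 is bonded to C4, C4 to C2, C2 to O9, and O9 back to C1. Keep that order in mind, it is easy to mix up.

What sits on these atoms? C1 bears two groups outside the ring, a trifluoromethyl group and a furan ring attached through the carbon next to the furan oxygen. With C4 and O9 that gives C1 four different neighbours, and it is the one stereocentre of the reactant. C4 carries two hydrogens beside its ring neighbours. C2 has the carbonyl oxygen as its one substituent outside the ring, and that oxygen stays on C2 through the whole step. O9 carries nothing beyond its two ring neighbours.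

Now the changes. Two bonds break, on opposite sides of the ring. C4-C2 breaks, which cuts the methylene carbon off the carbonyl carbon. C1-O9 breaks, which cuts the ring oxygen off the quaternary carbon. The other two ring bonds stay and change order. C4-C1 rises to a double bond, and that is the alkene. O9-C2 rises to a double bond, and C2 ends up with two doubly bonded oxygens, the former ring oxygen and the former carbonyl oxygen: carbon dioxide.

Bookkeeping for later: the four ring atoms split into two pairs, C2 with O9 and C1 with C4. On the alkene side, C1 holds on to the furan ring and the trifluoromethyl group and has three neighbours, so the stereocentre is gone. C4 ends as a terminal methylene with its two hydrogens. The furan ring and the trifluoromethyl group have the same connections on both sides of the arrow. Every atom of the reactant ends up in one of the two product molecules: one molecule goes in, two come out.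

How far a bond has come means the share that it has made of its change in Wiberg bond order between the path's two ends; energies are electronic, at B3LYP-D3(BJ)/def2-SVP, in the gas phase, counted from the minimum at the reactant end of the path. 29.5 kcal/mol up to the saddle point, -18.9 kcal/mol from end to end of the path. The saddle point in numbers: C4-C2 1.71 Å (bond order 0.65) and C1-O9 2.27 Å (bond order 0.13). There the two breaking bonds have come 58% of their way on the mean; in its class, 142 steps computed alike, the median is 59% and eight of ten lie between 57% and 60%: this step lies at the lower edge of that span, within a point of its end. Cut in two at their median reaction energy, -14.7 kcal/mol, these steps stand so: the more downhill half has its saddle points at a median of 59%, the other half at 59%: within a point of each other: in this class the two halves do not part; this step is of the more downhill half. Three classes, computed alike and ordered by their median reaction energies, each with that median and, behind it, the median of how far the bonds have come at its saddle points: a Curtius rearrangement, 165 steps: -47.7 kcal/mol, 35%; this step's class, 142 steps: -14.7 kcal/mol, 59%; a Diels-Alder reaction of an azine with an alkene, 210 steps: -7.0 kcal/mol, 42%. In 0 of every 100 steps of this step's class the bond that stands in C4-C2's place is further along at the saddle point than the one in C1-O9's, in 98 the other way round; in 2 the two are level or no call can be made; in this step C1-O9 is the further along. In this step's class the bonds have come within 2 points of the class's median in eight of ten or more of the steps: so much to allow for on a next step of the class. On the same geometries the more reliable ωB97M-V/def2-TZVP gives this step a barrier of 39.0 kcal/mol. At ωB97M-V/def2-TZVP the median reaction energy for the Curtius rearrangement would be about -56 kcal/mol in place of -47.7 kcal/mol. At ωB97M-V/def2-TZVP the median reaction energy for the Diels-Alder reaction of an azine with an alkene would be about -13 kcal/mol in place of -7.0 kcal/mol.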